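Groups first, as drawn: `[H]/N=[C:3](\[O:1]N)[NH:7][C:4](N)=O>>N[O:1][C:4](N)=O.N=[C:3]=[NH:7]`. Its class: steps of two public data sets, computed anew, in which bonds between the same elements form, break and change their order in the same pattern.

On the left side everything hangs on C3, a carbon with three nitrogen or oxygen neighbours and no carbon neighbour. It has a double bond to an unlabelled nitrogen that carries one hydrogen. Its two single bonds go to O1 and to N7. O1 is bonded to C3 and to an amino nitrogen, so the oxygen stands between two atoms and has no hydrogen of its own. N7 carries one hydrogen and bridges C3 and C4. C4 is a carbonyl carbon that also bears an amino group, which puts N7 and that amino group on either side of the carbonyl: a urea unit. C3 and C4 are not bonded to each other, and the whole reactant has no carbon-carbon bond anywhere.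

Now the changes. C3-O1 breaks and C4-O1 forms, so O1 changes carbon and takes its amino group along. N7-C4 breaks in the same step, and N7-C3 rises to a double bond. At the saddle point the reacting atoms O1, C3, N7 and C4 form a ring of four atoms. No hydrogen changes place: N7 keeps its own, and the nitrogen on the double bond keeps its own too.

One molecule becomes two. C4 now bears O1 where it bore N7, which gives `NOC(N)=O`. C3 now has two double bonds, one to each nitrogen, which gives the parent carbodiimide `N=C=N`.

On geometries from B3LYP-D3(BJ)/def2-SVP throughout: electronic energies in the gas phase, with barriers from the minimum at the reactant end of the path. This step's barrier reads 66.0 kcal/mol at M06-2X/def2-TZVP and 64.1 kcal/mol at ωB97M-V/def2-TZVP, a move by -1.9 kcal/mol. Of its class 143 steps are computed alike: for them that move has a median of -3.2 kcal/mol, and eight of ten lie between -3.8 kcal/mol and -2.0 kcal/mol: this step lies over the upper end of that span. A next step of this class computed alike: its barrier at M06-2X/def2-TZVP plus the class's median, give or take 1.2 kcal/mol, is what to expect at ωB97M-V/def2-TZVP: it held in eight of ten or more of these steps. For this step the sum is 62.8 kcal/mol and the barrier at ωB97M-V/def2-TZVP 64.1 kcal/mol: 1.3 kcal/mol apart, outside the allowance; without the median added the miss is 1.9 kcal/mol; this step is one of the 143 steps counted.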